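On the board we draw `Fc1cccc([C@H:6]2[CH2:4][CH:8]=[N:9]2)c1>>Fc1cccc(/[CH:6]=[N:9]/[CH:8]=[CH2:4])c1`. Let us read the left side slowly. The reactant holds a four-membered ring with one nitrogen in it. C6 carries a hydrogen and a phenyl ring, and that phenyl ring bears a fluorine meta to the point of attachment. C6 is joined to the methylene carbon C4 and to N9. C8 carries one hydrogen and stands between C4 and N9, with a double bond to N9.

Now we look across the arrow. C4-C6 breaks. C4-C8 rises to a double bond. N9-C6 rises to a double bond. C8-N9 drops to a single bond. The right side is an open chain that runs from C6 through N9 and C8 to C4, and the fluorinated phenyl ring stays on C6.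

As drawn, from left to right, this step is a four-electron ring opening of a 1-azetine.

What do we want to know? How high is the barrier? From which point do we count it? What happens to the number when the geometries stay and the level changes? Where does the step end?

We need a convention for the count: the level is ωB97M-V/def2-TZVP//B3LYP-D3(BJ)/def2-SVP in the gas phase and the energies are given in electronic energy, unless something else is named; a barrier is counted from the reactant at its lowest located minimum. For the height, the calculation has a barrier in electronic energy above the reactant at its lowest located minimum at ωB97M-V/def2-TZVP//B3LYP-D3(BJ)/def2-SVP in the gas phase that comes to 30.2 kcal/mol.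

Beside it we write down a barrier in electronic energy above the minimum at the reactant end of the path at ωB97M-V/def2-TZVP//B3LYP-D3(BJ)/def2-SVP in the gas phase that comes to 30.2 kcal/mol.

Next we keep the same three structures and change the level. With the saddle point and the minima on both sides kept as optimised at B3LYP-D3(BJ)/def2-SVP, the barrier in electronic energy above the reactant at its lowest located minimum in the gas phase comes to 26.2 kcal/mol at B3LYP-D3(BJ)/def2-SVP, 26.7 kcal/mol at B3LYP-D3(BJ)/6-31G(d), 32.1 kcal/mol at ωB97X-D/def2-SVP and 30.2 kcal/mol at ωB97M-V/def2-TZVP.

How does each of the two other levels on the board stand against the one used for the geometries? For the first, set against B3LYP-D3(BJ)/def2-SVP, B3LYP-D3(BJ)/6-31G(d)//B3LYP-D3(BJ)/def2-SVP moves the barrier, counted from the reactant at its lowest located minimum, by 0.5 kcal/mol, which counts as about the same, both in electronic energy in the gas phase. For the second, set against B3LYP-D3(BJ)/def2-SVP, ωB97X-D/def2-SVP//B3LYP-D3(BJ)/def2-SVP raises the barrier, counted from the reactant at its lowest located minimum, by 5.9 kcal/mol, both in electronic energy in the gas phase.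

That leaves the far end of the arrow. The step shows a reaction energy in electronic energy between the minima at the two ends of the path at ωB97M-V/def2-TZVP//B3LYP-D3(BJ)/def2-SVP in the gas phase that comes to -7.4 kcal/mol. The calculation also has a reaction energy in electronic energy between the minima at the two ends of the path at B3LYP-D3(BJ)/def2-SVP in the gas phase that comes to -13.1 kcal/mol.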